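`C[Si](C)(C)c1ccc[n:5][c:7]1[N:2]=[N+:6]=[N-:9]>>C[Si](C)(C)c1ccc[n:5]2[c:7]1[n:2][n:6][n:9]2`

`C[Si](C)(C)Cc1ccc[n:5][c:7]1[N:2]=[N+:6]=[N-:9]>>C[Si](C)(C)Cc1ccc[n:5]2[c:7]1[n:2][n:6][n:9]2`

Each of the two reactions drawn here, read from left to right, is an azide-tetrazole ring closure.

Both reactions start from the same core: a pyridine ring with an azide group on C7, the ring carbon right beside the ring nitrogen N5. The azide is a chain of three nitrogens: N2 is bonded to C7, N6 carries the formal plus charge, and N9, at the free end, carries the formal minus charge. The bond work is also the same in both. N5-N9 forms, and that is the one new bond; no bond breaks as drawn. C7-N2 gains double-bond character. The new ring has five atoms, C7, N2, N6, N9 and N5, which makes four nitrogens and one carbon, and it shares C7 and N5 with the six-membered ring. The one change lies on the ring carbon bonded to C7. In the trimethylsilyl member, silicon sits directly on that carbon; in the (trimethylsilyl)methyl member, a methylene carbon stands between that ring carbon and the silicon. In both, the group is on a neighbour of C7 and on no atom that gains or loses a bond. The products are fused bicyclic tetrazoles with no formal charges drawn, each carrying its group unchanged on that same ring carbon.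

One set of geometries, from the gas phase, serves both media; a barrier means, for both members, the height above the reactant at its lowest located minimum; every barrier below is an electronic energy at B3LYP-D3(BJ)/def2-SVP; no lower barrier is named where the two lie within 1.0 kcal/mol. The barriers in the gas phase are 19.1 kcal/mol for the trimethylsilyl member and 20.0 kcal/mol for the (trimethylsilyl)methyl member; with 0.9 kcal/mol between the two, the barriers are too close to call. The trimethylsilyl member's barrier stands at 18.3 kcal/mol and the (trimethylsilyl)methyl member's at 19.6 kcal/mol in a conductor-like polarizable continuum model of acetonitrile; the gap is 1.3 kcal/mol, and the lower barrier is the trimethylsilyl member's. The barriers move by -0.8 kcal/mol for the trimethylsilyl member and by -0.4 kcal/mol for the (trimethylsilyl)methyl member between the gas phase and the conductor-like model of acetonitrile: the gap (the (trimethylsilyl)methyl member's barrier less the trimethylsilyl member's) goes from +0.9 kcal/mol to +1.3 kcal/mol and so moves by 0.4 kcal/mol. Over 424 counted pairs, made of 368 reactions of this class, barriers move by 1.0 kcal/mol in the median, gaps by 0.3 kcal/mol, each taken without its sign; in eight of ten pairs the gap moves by 0.5 kcal/mol at most; of the 82 pairs whose gap is called in the gas phase, the order in the conductor-like model of acetonitrile is the same in 59, the reverse in none and too close to call in 23; this pair is among those counted. For a further pair of this class, what the gap is in the gas phase serves as the estimate in the conductor-like model of acetonitrile, and eight of ten stay within 0.5 kcal/mol of that; a single barrier is another matter: its median move, 1.0 kcal/mol, is at least twice the gap's, 0.3 kcal/mol; what is counted is what the change of medium does to a pair's gap, not the error of the continuum model. For this pair the gap's move is 0.4 kcal/mol: within the 0.5 kcal/mol that covers eight cases of ten; too close to call in the gas phase, the pair's order is called in the conductor-like model of acetonitrile: the trimethylsilyl member has the lower barrier.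

How often such an estimate holds was counted on some computed cases of the class; for further cases it may hold less often.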